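`O=[N+]([O-])c1cccc(-[c:10]2[n:8][n:11][cH:2][n:4][n:6]2)c1.C[C:1]#[CH:5]>>C[C:1]1=[CH:5][C@@H:2]2[N:11]=[N:8][C@@:10]1(c1cccc([N+](=O)[O-])c1)[N:6]=[N:4]2`

`O=[N+]([O-])c1cccc(-[c:10]2[n:8][n:11][cH:2][n:4][n:6]2)c1.CO[C:1]#[CH:5]>>CO[C:1]1=[CH:5][C@@H:2]2[N:11]=[N:8][C@@:10]1(c1cccc([N+](=O)[O-])c1)[N:6]=[N:4]2`

Read from left to right, both reactions drawn here are of one class: each is a Diels-Alder reaction of an azine with an alkyne.

One group changes: the methyl member carries a methyl group on C1, and the methoxy member carries a methoxy group there, bonded to C1 through its oxygen. That group stands on a reacting atom, one that gains a bond. The alkyne is propyne in the methyl member and methoxyethyne in the methoxy member; C1 and C5 are its two alkyne carbons, and C5 bears a hydrogen. The azine is one molecule in both reactions, a tetrazine: a six-membered ring of four nitrogens and two carbons. Its ring runs C10, N8, N11, C2, N4, N6. C2 bears a hydrogen, and C10 bears a phenyl ring with a nitro group meta to the ring's link to C10. Two bonds form, C10-C1 and C2-C5, so the alkyne bridges the two ring carbons. No bond is drawn as breaking outright. C10-N6, C10-N8, N4-C2 and N11-C2 each drop to a single bond, N6-N4 and N8-N11 each rise to a double bond, and C1-C5 goes from triple to double. Each product is a bicycle with C2 and C10 as bridgeheads, joined by three two-atom bridges: N8-N11, N6-N4 and C1-C5. The methyl or methoxy group sits on the bridge carbon bonded to C10.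

Electronic energy and the gas phase apply to every barrier here; no structure is optimised anew for either level: the geometries are those of B3LYP-D3(BJ)/def2-SVP; at 1.0 kcal/mol or less a gap counts as too close to call; the zero of both barriers is the separated molecules.

At B3LYP-D3(BJ)/def2-SVP one finds a barrier of 12.7 kcal/mol for the methyl member and of 9.4 kcal/mol for the methoxy member: the two lie 3.3 kcal/mol apart, and the methoxy member has the lower barrier.

The methyl member comes to a barrier of 17.3 kcal/mol at ωB97M-V/def2-TZVP, the methoxy member to one of 16.4 kcal/mol; at 0.9 kcal/mol apart the two are too close to call.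

With the change of level the methyl member's barrier moves by +4.6 kcal/mol and the methoxy member's by +7.0 kcal/mol; the gap, the methoxy member's barrier less the methyl member's, goes from -3.3 kcal/mol to -0.9 kcal/mol: a move of 2.4 kcal/mol.

Among 100 counted pairs that 84 reactions of the class form, by size, the median move is 4.1 kcal/mol for a barrier and 0.5 kcal/mol for a gap, and eight gaps of ten move by 1.2 kcal/mol or less; 46 of the pairs have a gap that is called at B3LYP-D3(BJ)/def2-SVP: at ωB97M-V/def2-TZVP the order is kept in 39 of these, turned round in none and too close to call in 7; this pair is among those counted.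

Should a further pair of this class come up, the gap at B3LYP-D3(BJ)/def2-SVP stands for the gap at ωB97M-V/def2-TZVP, give or take 1.2 kcal/mol in eight cases of ten; the barriers themselves move at least twice as far: 4.1 kcal/mol in the median against 0.5 kcal/mol; the 1.2 kcal/mol comes from the spread of the gaps' moves and says nothing of the error of either level.

With 2.4 kcal/mol, the move of this pair's gap lies beyond the allowance of 1.2 kcal/mol; the methoxy member has the lower barrier at B3LYP-D3(BJ)/def2-SVP; at ωB97M-V/def2-TZVP the two are too close to call.

How often such an estimate holds was counted on some computed cases of the class; for further cases it may hold less often.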